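`CC[C:8]1=[CH:1][CH:6]=[CH:5]C1.CC(=O)OC[CH:7]=[O:9]`

An ethyl group sits on C8 of the five-membered ring, C1, C6 and C5 carry one hydrogen each, and a ring methylene links C5 back to C8. In the other partner the aldehyde carbon C7, doubly bonded to O9, carries an acetoxymethyl group. Drawn with labels on the reacting atoms, the step is `CC[C:8]1=[CH:1][CH:6]=[CH:5]C1.CC(=O)OC[CH:7]=[O:9]>>CC[C@@:8]12C[C@@H:5]([CH:6]=[CH:1]1)[C@@H:7](COC(C)=O)[O:9]2`.

The step drawn here, read from left to right, is a hetero-Diels-Alder reaction of a diene with a heterodienophile.

Which bonds change? Two bonds form, C5-C7 and C8-O9. C7-O9 drops to a single bond, C1-C8 drops to a single bond, and C5-C6 drops to a single bond. C6-C1 rises to a double bond. The transition state on this path is endo, and its reacting atoms form a ring of six atoms.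

What would one expect from the structures? The forecaster reasoned that an aldehyde carbonyl was a poor partner for an ordinary diene. The acetoxymethyl group was thought to polarise it only weakly. The forecaster judged the ring a willing diene because its ends were held close together. The ethyl group on C8 should help a little. The barrier was expected to stand noticeably above that of a carbon-carbon cycloaddition of such a diene with an activated alkene. The forecaster reasoned that the carbonyl bond was strong. The reaction should then be moderately exothermic, though less so than an all-carbon cycloaddition.

How high is the saddle point? Energies are given in electronic energy at ωB97M-V/def2-TZVP//B3LYP-D3(BJ)/def2-SVP in the gas phase and a barrier is counted from the separated molecules, unless something else is named. The calculation arrives at a barrier that comes to 14.8 kcal/mol in electronic energy above the separated molecules at ωB97M-V/def2-TZVP//B3LYP-D3(BJ)/def2-SVP in the gas phase. The blind forecast of 24.0 kcal/mol for the barrier in electronic energy above the separated molecules at ωB97M-V/def2-TZVP//B3LYP-D3(BJ)/def2-SVP in the gas phase was 9.2 kcal/mol too high.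

What does the kind of energy do to that figure? Zero-point energy comes first, with a barrier that comes to 17.0 kcal/mol in electronic energy with zero-point energy above the separated molecules at ωB97M-V/def2-TZVP//B3LYP-D3(BJ)/def2-SVP in the gas phase. Enthalpy comes next, with a barrier that comes to 16.3 kcal/mol in enthalpy above the separated molecules at ωB97M-V/def2-TZVP//B3LYP-D3(BJ)/def2-SVP in the gas phase. The free energy of activation is the difference in Gibbs free energy between the transition state and the starting point, at a given temperature and standard state. The harmonic treatment gives a barrier that comes to 29.8 kcal/mol in free energy (harmonic, 1 atm) above the separated molecules at ωB97M-V/def2-TZVP//B3LYP-D3(BJ)/def2-SVP in the gas phase. The Grimme treatment of the low modes brings a barrier that comes to 31.0 kcal/mol in free energy (low modes after Grimme, 1 atm) above the separated molecules at ωB97M-V/def2-TZVP//B3LYP-D3(BJ)/def2-SVP in the gas phase. A change of standard state leads to a barrier that comes to 29.1 kcal/mol in free energy (low modes after Grimme, 1 M) above the separated molecules at ωB97M-V/def2-TZVP//B3LYP-D3(BJ)/def2-SVP in the gas phase.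

From where else can the count start? The path begins at a complex of the two partners, a minimum of its own. That zero brings a barrier that comes to 19.9 kcal/mol in electronic energy above the complex of the two partners at ωB97M-V/def2-TZVP//B3LYP-D3(BJ)/def2-SVP in the gas phase. Its free-energy counterpart is a barrier that comes to 23.8 kcal/mol in free energy (low modes after Grimme, 1 atm) above the complex of the two partners at ωB97M-V/def2-TZVP//B3LYP-D3(BJ)/def2-SVP in the gas phase.

Where does the step lead? The step shows a reaction energy of -11.3 kcal/mol in electronic energy between the minima at the two ends of the path at ωB97M-V/def2-TZVP//B3LYP-D3(BJ)/def2-SVP in the gas phase. The path also has a reaction energy of -6.9 kcal/mol in electronic energy between the minima at the two ends of the path at B3LYP-D3(BJ)/def2-SVP in the gas phase. The calculation finds a reaction energy of -16.3 kcal/mol in electronic energy between the separate, relaxed molecules of the two sides at ωB97M-V/def2-TZVP//B3LYP-D3(BJ)/def2-SVP in the gas phase. The blind forecast of -18.0 kcal/mol for the reaction energy in electronic energy between the separate, relaxed molecules of the two sides at ωB97M-V/def2-TZVP//B3LYP-D3(BJ)/def2-SVP in the gas phase was 1.7 kcal/mol too low, which counts as a hit.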